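`[CH2:4]=[N+:8]=[N-:5].CS[CH:2]=[CH2:7]>>CS[C@H:2]1[N:5]=[N:8][CH2:4][CH2:7]1` Of the three atoms in the carbon-nitrogen-nitrogen chain, is it the middle nitrogen, drawn with the formal positive charge, whose charge changes most toward negative on the way to the transition state?

As drawn, `[CH2:4]=[N+:8]=[N-:5]` is a methylene group joined to two nitrogens in a row, and `CS[CH:2]=[CH2:7]` is a vinyl group carrying a methylthio group. The product `CS[C@H:2]1[N:5]=[N:8][CH2:4][CH2:7]1` is a ring of five atoms with a nitrogen-nitrogen double bond. Two bonds form: C4-C7 and N5-C2.

For the starting end of the computed path, where the path begins, the two partners lie side by side in one complex.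

The IAO charges on the labelled atoms, at B3LYP-D3(BJ)/def2-SVP, in e, each at the reactant end of the path, at the transition state and at the product end: C4 -0.42, -0.27, -0.18; N8 0.24, 0.12, -0.10; N5 -0.16, -0.12, -0.12; C7 -0.31, -0.30, -0.28; C2 -0.24, -0.29, -0.12.

N8 is the middle nitrogen of the chain, flanked by the methylene carbon and the terminal nitrogen, and the largest shift toward negative charge among the labelled atoms on the way to the transition state is N8's: 0.12 e. C4 is the methylene carbon bonded to that nitrogen, the atom that joins the unsubstituted end of the vinyl group, and the largest shift toward positive charge among the labelled atoms on the way to the transition state is C4's: 0.15 e.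

Once more in the order reactant end of the path, transition state, product end, the bonds that change have these Wiberg orders (IAO basis, at B3LYP-D3(BJ)/def2-SVP): C4-C7 0.00, 0.38, 1.00; N5-C2 0.00, 0.26, 0.97; C4-N8 1.48, 1.30, 0.99; C7-C2 1.92, 1.57, 1.00; N8-N5 2.34, 2.28, 1.96.

The synchronicity at the transition state is 0.83: it is counted only over the bonds that form or break (C4-C7 and N5-C2), not over those that only change their order, and 1 would mean that all of them have gone through the same share of their change in bond order.

The transition state has a single imaginary frequency of 473i cm-1; of the stretching of the two forming bonds in that mode C4-C7 makes up the largest share, 71%.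

The Wiberg orders of an atom's own changing bonds, summed at the reactant end of the path, then at the transition state, then at the product end: N8 (C4-N8 and N8-N5): 3.82, 3.58, 2.95, with a value at the transition state that is neither its lowest nor its highest by as much as 0.10; C4 (C4-C7 and C4-N8): 1.48, 1.68, 1.99, with a value at the transition state that is neither its lowest nor its highest by as much as 0.10.

For the ring closure through C4-C7 and N5-C2 the calculation gives a 15.6 kcal/mol barrier in electronic energy above the separated molecules at ωB97M-V/def2-TZVP//B3LYP-D3(BJ)/def2-SVP in the gas phase.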